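`C[C:6]1=[C:1](c2cccc([N+](=O)[O-])c2)[CH2:9][O:7][S@@:4](=O)[CH2:5]1`

I start with the drawing. C6 carries a methyl group. C1 carries a nitrophenyl ring, with the nitro group meta to the link to C1. C6 and C1 share the carbon-carbon double bond of the ring. The methylene C9 stands between C1 and O7. The methylene C5 stands between C6 and S4. S4 also bears a second oxygen, outside the ring. The ring as drawn has six atoms.

I write the step down: `C[C:6]1=[C:1](c2cccc([N+](=O)[O-])c2)[CH2:9][O:7][S@@:4](=O)[CH2:5]1>>C[C:6]([C:1](c1cccc([N+](=O)[O-])c1)=[CH2:9])=[CH2:5].O=[S:4]=[O:7]`.

The step drawn here, read from left to right, is a retro-hetero-Diels-Alder loss of sulfur dioxide from a sultine to a diene.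

What changes? C5-S4 breaks. C9-O7 breaks. C5-C6 rises to a double bond. C1-C9 rises to a double bond. C6-C1 drops to a single bond. O7-S4 rises to a double bond. The reacting atoms form a ring of six at the transition state, and the path is exo.

How high should the climb be? The forecaster reasoned that the six electrons would move in one cyclic array. It reasoned that the methyl group and the aryl ring would stabilise the forming diene. The forecaster expected the aryl ring to conjugate with the new double bond at C1. That should lower the barrier somewhat.

And where should the step end? The forecaster reasoned that two single bonds would be traded for one extra pi bond and a strong sulfur-oxygen double bond. It expected conjugation in the product diene to offset much of the cost. It expected the step to end mildly uphill in electronic energy.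

Now I need a number. Energies are given in electronic energy at ωB97M-V/def2-TZVP//B3LYP-D3(BJ)/def2-SVP in the gas phase, unless something else is named, and a barrier is counted from the reactant at its lowest located minimum. For the saddle point the calculation gives a barrier of 26.7 kcal/mol in electronic energy above the reactant at its lowest located minimum at ωB97M-V/def2-TZVP//B3LYP-D3(BJ)/def2-SVP in the gas phase. The blind forecast of 27.0 kcal/mol for the barrier in electronic energy above the reactant at its lowest located minimum at ωB97M-V/def2-TZVP//B3LYP-D3(BJ)/def2-SVP in the gas phase lies 0.3 kcal/mol over the calculated value and counts as a hit.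

Where does that count begin? It begins at the lowest minimum of the reactant. The path has another start, the minimum at its own reactant end. From there I find a barrier of 24.7 kcal/mol in electronic energy above the minimum at the reactant end of the path at ωB97M-V/def2-TZVP//B3LYP-D3(BJ)/def2-SVP in the gas phase.

Now the level. I hold the geometries fixed. With the saddle point and the minima on both sides kept as optimised at B3LYP-D3(BJ)/def2-SVP, the barrier in electronic energy above the reactant at its lowest located minimum in the gas phase comes to 21.1 kcal/mol at B3LYP-D3(BJ)/def2-SVP, 30.5 kcal/mol at M06-2X/6-31G(d), 27.2 kcal/mol at PBE0-D3(BJ)/def2-SVP, 26.0 kcal/mol at ωB97X-D/def2-TZVP and 26.7 kcal/mol at ωB97M-V/def2-TZVP. I take the shifts one at a time. In electronic energy in the gas phase, the change from B3LYP-D3(BJ)/def2-SVP to M06-2X/6-31G(d)//B3LYP-D3(BJ)/def2-SVP raises the barrier, counted from the reactant at its lowest located minimum, by 9.4 kcal/mol. Next, in electronic energy in the gas phase, the change from B3LYP-D3(BJ)/def2-SVP to PBE0-D3(BJ)/def2-SVP//B3LYP-D3(BJ)/def2-SVP raises the barrier, counted from the reactant at its lowest located minimum, by 6.1 kcal/mol. Then, in electronic energy in the gas phase, the change from B3LYP-D3(BJ)/def2-SVP to ωB97X-D/def2-TZVP//B3LYP-D3(BJ)/def2-SVP raises the barrier, counted from the reactant at its lowest located minimum, by 4.9 kcal/mol.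

Now the end of the step. The path closes with a reaction energy in electronic energy between the minima at the two ends of the path at ωB97M-V/def2-TZVP//B3LYP-D3(BJ)/def2-SVP in the gas phase that comes to 3.6 kcal/mol. I also note a reaction energy in electronic energy between the minima at the two ends of the path at B3LYP-D3(BJ)/def2-SVP in the gas phase that comes to 6.6 kcal/mol. The separated products give a reaction energy in electronic energy between the separate, relaxed molecules of the two sides at ωB97M-V/def2-TZVP//B3LYP-D3(BJ)/def2-SVP in the gas phase that comes to 10.0 kcal/mol. The blind forecast of 4.0 kcal/mol for the reaction energy in electronic energy between the separate, relaxed molecules of the two sides at ωB97M-V/def2-TZVP//B3LYP-D3(BJ)/def2-SVP in the gas phase lies 6.0 kcal/mol under the calculated value.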